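`C[N:9]1[C:6](=O)[CH2:4][C@@:7]1(C)c1ccncc1`

Two bonds have to break and no new link has to be made between separate atoms: C4-C6 and C7-N9 break in `C[N:9]1[C:6](=O)[CH2:4][C@@:7]1(C)c1ccncc1>>C[N:9]=[C:6]=O.C[C:7](c1ccncc1)=[CH2:4]`. The step drawn here, read from left to right, is a [2+2] cycloreversion of a beta-lactam to an alkene and an isocyanate.

Let us read the left-hand side slowly. The ring holds four atoms: N9, C6, C4 and C7. N9 carries a methyl group and is joined to the carbonyl carbon C6. C4 is a methylene carbon between C6 and C7. C7 carries a methyl group and a pyridine ring, attached through the carbon para to the pyridine nitrogen, and it is bonded to N9 as well.

On the right-hand side the same atoms stand in two molecules. N9 and C6 end up in the isocyanate `C[N:9]=[C:6]=O`, C4 and C7 in the alkene `[CH2:4]=[C:7](C)c1ccncc1`. C4-C7 rises to a double bond, and N9-C6 rises to a double bond as well. C6 keeps its oxygen and is now bonded to N9 and that oxygen alone.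

To follow the ring bonds we need a measure for each of them: by bond order is meant the Wiberg bond order in the IAO basis. Energies need a convention too: unless something else is named, barriers are counted from the minimum at the reactant end of the path and given in electronic energy, in the gas phase, at B3LYP-D3(BJ)/def2-SVP.

Our eyes go to C7-N9 and C4-C6, the ring bonds that have to break: 24% into the stretch of the path in which the bonds change, the electronic energy at B3LYP-D3(BJ)/def2-SVP in the gas phase stands at 40.1 kcal/mol above the minimum at the reactant end of the path; C4-C6 is 1.54 Å long (bond order 0.90), C7-N9 is 2.04 Å long (0.57).

Do these two bonds change together, or one after the other? Along the path C7-N9 changes before C4-C6. Where does each of them make half of its change? C7-N9 has made half of its change by 32% of the stretch of the path in which the bonds change, and C4-C6 has made half of its change by 76% of that stretch.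

And where does the transition state lie? The transition state is reached at 66% of that stretch. At that saddle point the calculation has a 47.9 kcal/mol barrier above the minimum at the reactant end of the path, in electronic energy at B3LYP-D3(BJ)/def2-SVP in the gas phase. Beside it stands a 53.5 kcal/mol barrier above the minimum at the reactant end of the path, in electronic energy at ωB97M-V/def2-TZVP//B3LYP-D3(BJ)/def2-SVP in the gas phase.

Which of the two bonds has come further at that saddle point? At the transition state, C4-C6 is less advanced than C7-N9. How far have the bond changes come there, counting both bonds? Judged by how far the bond changes have come at the transition state, 54% on average (under 40% early, over 60% late), the transition state is central; the per cent of the stretch says where it lies on the way, which is another measure.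

Now we turn to C4-C6 again, with C7-N9 beside it: 75% into the stretch of the path in which the bonds change, the electronic energy at B3LYP-D3(BJ)/def2-SVP in the gas phase stands at 47.0 kcal/mol above the minimum at the reactant end of the path; C4-C6 is 1.83 Å long (bond order 0.49), C7-N9 is 2.62 Å long (0.07). From the point at 75% of that stretch the energy has 36.7 kcal/mol yet to fall to the minimum at the product end of the path. For the step as drawn, the calculation finds a reaction energy that comes to 10.3 kcal/mol between the minima at the two ends of the path, in electronic energy at B3LYP-D3(BJ)/def2-SVP in the gas phase.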